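The forecaster could see the structures and nothing that was computed from them. It knew which bonds change, and it had no energy, no length and no bond order. The step before it was this one: `CC(=O)[CH:3]=[N+:6]=[N-:5].CO[C:2]#[C:4]C>>CO[C:2]1=[C:4](C)[C@H:3](C(C)=O)[N:6]=[N:5]1`.

As drawn, from left to right, this step is a 1,3-dipolar cycloaddition of a diazo compound to an alkyne.

Partner A is `CC(=O)[CH:3]=[N+:6]=[N-:5]`, which bears C3, N5 and N6, and partner B is `C[C:4]#[C:2]OC`, which bears C2 and C4. The drawing shows an acetyl group on C3, a methoxy group on C2 and a methyl group on C4. Two bonds form, C3-C4 and N5-C2, and a ring of five atoms closes. What has to be known beyond that drawing? Three things: how long each forming bond is at the transition state, where that transition state stands on the path, and how high the barrier is.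

The forecaster reasoned that the acetyl group would pull density out of the diazo unit and lower its empty orbital. It expected the methoxy group to push density onto C4 and raise the filled orbital of the alkyne. It took that empty orbital to sit mainly on C3, probably mistakenly, since in a diazo ketone the orbital lies more on the nitrogens, and on that premise it expected the main interaction to run from C4 to C3. The forecaster concluded that C3-C4 would be the shorter forming bond at the transition state. It reasoned that N5-C2 would stay longer because C2 and N5 would both be electron-poor ends. The forecaster judged that the match of the two partners and the large release of energy from the two new bonds would place the transition state early. It expected the same factors to set the barrier.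

Is there a single saddle point to measure at all? The calculation locates one with a single imaginary frequency of 459i cm-1, and along the path the bonds change in one stage. So how far apart are the reacting atoms there?

The optimised structure has a C3-C4 distance of 2.30 Å at the transition state. The forecast of 2.20 Å for C3-C4 is 0.10 Å shorter than the calculated value and counts as a hit.

The second new bond comes with an N5-C2 distance of 2.31 Å. The forecast of 2.55 Å for N5-C2 is 0.24 Å longer than the calculated value.

A distance at the saddle point means little until one knows where it must end. The ring closes with a C3-C4 distance of 1.50 Å at the product end of the path and an N5-C2 distance of 1.42 Å.

Distances still leave the electrons out of account, and those need a measure of their own. The bond orders are of Wiberg's kind, in the IAO basis and the charges are IAO charges, at B3LYP-D3(BJ)/def2-SVP. The bond order of C3-C4 at the transition state, 0.27, and that of N5-C2, 0.26, are about the same. Among the bonds present from the start, the saddle point shows C3-N6 with a bond order of 1.28 at the transition state, C4-C2 with a bond order of 2.36 and N6-N5 with a bond order of 2.27. How far have the new bonds come, then? C3-C4 has covered 27% of the way to its product bond order, and N5-C2 has covered 23% of the way to its product bond order. The two forming bonds have made 25% of their change in bond order on average. The blind forecast that the transition state would be early holds: the transition state is early.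

That leaves the energy, and before any figure is trusted its terms have to be fixed. Unless something else is named, an energy here is an electronic energy at ωB97X-D/def2-TZVP on geometries from B3LYP-D3(BJ)/def2-SVP in the gas phase and a barrier is counted from the separated molecules.

What does the whole step release from end to end? The calculation arrives at a reaction energy that comes to -56.6 kcal/mol between the separate, relaxed molecules of the two sides, in electronic energy at ωB97X-D/def2-TZVP//B3LYP-D3(BJ)/def2-SVP in the gas phase.

Which pair of frontier orbitals lies closer in the separated molecules? The gap from the HOMO of partner B to the LUMO of partner A at B3LYP-D3(BJ)/def2-SVP, 4.0 eV, is smaller than the gap from the HOMO of partner A to the LUMO of partner B at B3LYP-D3(BJ)/def2-SVP, 8.4 eV.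

What does it cost to bring the two molecules into the geometry of the saddle point? The electronic distortion energy of partner A at B3LYP-D3(BJ)/def2-SVP in the gas phase, 19.1 kcal/mol, is larger than that of partner B, 15.6 kcal/mol. And what do the distorted partners give back in contact with each other? Their contact brings an electronic interaction energy of -18.2 kcal/mol between the two distorted partners at the transition state at B3LYP-D3(BJ)/def2-SVP in the gas phase. The 19.1 kcal/mol of electronic energy to distort partner A, the 15.6 kcal/mol of electronic energy to distort partner B and the electronic interaction energy of -18.2 kcal/mol between them add up to the barrier of 16.5 kcal/mol in electronic energy above the separated molecules at B3LYP-D3(BJ)/def2-SVP in the gas phase.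

One figure remains to be asked for, the height of the step on the terms fixed above. The computed answer is a barrier of 24.1 kcal/mol above the separated molecules, in electronic energy at ωB97X-D/def2-TZVP//B3LYP-D3(BJ)/def2-SVP in the gas phase. The blind forecast of 15.0 kcal/mol for the barrier in electronic energy above the separated molecules at ωB97X-D/def2-TZVP//B3LYP-D3(BJ)/def2-SVP in the gas phase lies 9.1 kcal/mol under the calculated value.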